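Here is the step: `c1cc(ccc1-[c:3]1[cH:1][c:5]([O:6][CH2:8][CH:10]=[CH2:11])nc(N)[n:7]1)-c1ccccc1>>[C:3]1([C@@H:1]([C:5](N=C([N:7]=1)N)=[O:6])[CH2:11][CH:10]=[CH2:8])c1ccc(cc1)-c1ccccc1`. The forecaster thought first of a concerted shift of the allyl group from O6 to C1. It expected that shift to run through C1, C5, O6, C8, C10 and C11. The reaction is the Claisen rearrangement of an allyl aryl ether.

I read the drawn structures for myself. The reactant has a ring of six atoms, two of them nitrogens. The ring carbon between the two nitrogens carries an amino group. C5 carries O6, and O6 carries the allyl chain of C8, C10 and C11. C1 bears one hydrogen and sits between C5 and C3. C3 bears the biaryl group. One bond forms and one breaks: C11-C1 is the new bond, and C8-O6 is lost. In the product, O6-C5 becomes double. C10-C8 rises to a double bond too, and C11-C10 falls to a single bond. In the ring, C3-N7 turns into a double bond, while C5-C1 and C1-C3 each drop to a single bond.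

Now the reasoning from the structures. The forecaster reasoned that the loss of the ring's conjugation would be the main cost. It judged that this ring would give up less than a benzene ring. It expected the new carbonyl at C5 to help. It expected the amino group to feed electron density into the ring. It thought C1 would be the most nucleophilic ring position. It judged that the biaryl group on C3 would matter little. The forecaster inferred one figure for the barrier from these points.

Then the transition state. The forecaster pictured a stretched carbon-oxygen bond. It reasoned that the ring would resist giving up its conjugation. It expected the new carbon-carbon bond to be the longer of the two partial bonds. It guessed one length for each.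

I turn to the calculation and set the pictures side by side. A neural network potential named OrbMol v2 supplied both geometries and energies. Throughout, the scale is gas-phase electronic energy, from the minimum on the reactant side, save where noted. Also, GFN2-xTB provided the Wiberg bond orders.

How do the two minima compare? I read a reaction energy of 5.5 kcal/mol from one end of the path to the other. How high is the climb? Next comes a barrier of 39.7 kcal/mol. The blind guess of 35.0 kcal/mol for the barrier proved 4.7 kcal/mol too low. The path started from one starting conformer.

What does the ring look like at the transition state? I find a C5-C1 bond order of 1.19 at the saddle point and a C1-C3 bond order of 1.23, along with a C3-N7 bond order of 1.50. What about the oxygen? The structure has an O6-C5 bond order of 1.39. And the allyl chain? There I read a C10-C8 bond order of 1.43 and a C11-C10 bond order of 1.50.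

Two bonds remain. For the bond that breaks, I read a C8-O6 bond order of 0.36. Its length appears as C8-O6 measuring 1.44 Å in the path's first minimum, beside a C8-O6 separation of 2.00 Å at the transition state. The guess of 2.12 Å for C8-O6 lay 0.12 Å too long.

For the bond that forms, I read a C11-C1 bond order of 0.33. Its length appears as C11-C1 measuring 1.55 Å at the product end, beside C11-C1 measuring 2.19 Å in the transition state. The forecast of 2.30 Å for C11-C1 ended up 0.11 Å too long. The potential stands in for ωB97M-V/def2-TZVPD. To agree with DFT on similar steps, the energy of the saddle point was lowered by three tenths of a kcal/mol.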